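`C[C@:1]1([CH:3]=O)[CH:9]=[CH:5][CH:6]=[C:8]1c1cccnc1`

A formyl group and a methyl group share the ring carbon C1 in the reaction `C[C@:1]1([CH:3]=O)[CH:9]=[CH:5][CH:6]=[C:8]1c1cccnc1>>C[C:1]1=[C:8](c2cccnc2)[CH:6]=[CH:5][C@@H:9]1[CH:3]=O`. On one side of C1 stands C8, which carries a pyridyl group; on the other stands C9, which carries a single hydrogen. The pyridine ring is attached through the carbon separated from its nitrogen by one carbon. The step drawn here, read from left to right, is a [1,5]-sigmatropic shift of an acyl group around a cyclopentadiene ring. The reactant and the product each contain one five-membered carbon ring and one pyridine ring. In the reactant the carbon ring runs C1, C9, C5, C6, C8 and back to C1, with double bonds at C9-C5 and C6-C8, and C1 is its one saturated ring atom. C5 and C6 each carry a hydrogen, and the formyl carbon C3 carries a hydrogen and a doubly bonded oxygen. C1 holds four different neighbours, the methyl carbon, C3, C8 and C9, and is drawn as a stereocentre. One bond forms and one bond breaks in this step: C3-C9 forms and C3-C1 breaks. The formyl group thus moves as a unit from C1 to the adjacent ring carbon C9, and its carbon-oxygen double bond and the hydrogen on C3 stand unchanged on both sides of the reaction. C1 and C9 stay joined to each other. Four ring bonds change their order in the same step: C1-C8 rises to a double bond, C5-C6 rises to a double bond, C9-C5 drops to a single bond and C6-C8 drops to a single bond. In the product the ring therefore has its double bonds at C1-C8 and C5-C6, and C9 is its one saturated ring atom, bearing the formyl group and a hydrogen and drawn as a stereocentre. Of the reacting ring atoms, C1 carries the methyl group in both structures, C8 carries the pyridyl group in both structures, and C5 and C6 each keep their hydrogen. The two carbons bearing the methyl and pyridyl groups are doubly bonded to each other in the product. Reactant and product are isomers.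
A bond's progress is the share made of its change in Wiberg bond order from end to end of the path; the energies, electronic, in the gas phase, at B3LYP-D3(BJ)/def2-SVP, count from the minimum at the reactant end of the path. The barrier comes to 15.3 kcal/mol, the reaction energy to +1.5 kcal/mol. The saddle point has C3-C9 at 1.84 Å (bond order 0.47) and C3-C1 at 1.86 Å (bond order 0.45). 51%: so far, on the mean, the two forming and breaking bonds have come at the saddle point; over 97 steps of the class, computed alike, the median is 50%, and the middle eight tenths run from 48% to 52%: this step lies at the upper edge of that span, within a point of its end. Halved at the median of their reaction energies, -1.7 kcal/mol, these steps show a median of 49% at the saddle points of the half with the lower reaction energies and of 50% in the other half: within a point of each other: in this class the two halves do not part; this step is of the half with the higher reaction energies. Three classes computed alike, in the order of their median reaction energies, each with that median and with the median of how far the bonds have come at its saddle points: 123 steps of the kind a 1,3-dipolar cycloaddition of an azomethine ylide to an alkyne: -67.2 kcal/mol, 21%; 174 steps of the kind a 6 pi electrocyclic ring closure: -22.7 kcal/mol, 40%; this step's own class, 97 steps: -1.7 kcal/mol, 50%. A next step of this step's class has 2 points to allow for around the class's median: eight of ten or more of its steps keep within that.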